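Let us put the bonds on the board. In `[H]/N=[C:6](\OC=O)[C:5]#[N:4]>>N=[C:6](OC=O)[N+:4]#[C-:5]` the carbon C6 holds a cyano group through C5, and in the product it holds the same two atoms through N4 instead. So C6-N4 forms and C6-C5 breaks, and the cyano group has turned round into an isocyano group, with a formal plus on N4 and a formal minus on C5. The reactant is `[H]/N=[C:6](\OC=O)[C:5]#[N:4]`, the product `N=[C:6](OC=O)[N+:4]#[C-:5]`. The imine nitrogen and the formyloxy group on C6 are drawn the same on both sides. The three reacting atoms C6, C5 and N4 form a ring of three atoms at the transition state. Which other reactions change the same bonds, and what can they tell us before we look at this one?

The members of the class share this much: C6-N4 forms, C6-C5 breaks, and C5-N4 changes its bond order, from one reactant molecule, in the data set of Grambow, Pattanaik and Green, computed anew at B3LYP-D3(BJ)/def2-SVP. Nothing else is shared by rule. The numbers of the class are counted over 49 of the reactions of this class from the data set of Grambow, Pattanaik and Green that we have computed anew, drawn by lot, each with a path of our own that joins its two ends.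

We begin with geometry. How long are the two bonds to C6 at saddle points of this kind? For the breaking bond the count yields a median C6-C5 length of 1.80 Å at the transition states of the class, and toward the stretched end a 90th-percentile C6-C5 length of 2.01 Å. For the forming bond we have from the compact end a 10th-percentile C6-N4 length of 1.74 Å. Now we let the card speak for our molecule, and we keep in mind that such a value is borrowed from neighbours and is not a calculation of this reaction. On the forming side, the class card's estimate of 1.85 Å for C6-N4 at the transition state, made without this reaction, came out 0.10 Å too long. On the breaking side, the class card's estimate of 1.80 Å for C6-C5 at the transition state, made without this reaction, came out 0.12 Å too long. The optimised saddle point itself has 1.75 Å for C6-N4 and 1.68 Å for C6-C5 at the transition state. Where does it lie along the path? By the calculation, the saddle point is central.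

Now to the energies, and here we need a convention on the board: unless something else is named, an energy here is an electronic energy at ωB97M-V/def2-TZVP on geometries from B3LYP-D3(BJ)/def2-SVP in the gas phase, and a barrier is counted from the minimum at the reactant end of the path. How high does a cyano group have to climb to turn round on its carbon? As our anchor we take a median barrier of the class of 58.4 kcal/mol in electronic energy above the minimum at the reactant end of the path. Toward the top of the spread stands a 90th-percentile barrier of the class of 62.9 kcal/mol. These are numbers of a collection, and they are not the barrier of the reaction on our board. What do the two ends of such a path differ by? The count over the same reactions has a median reaction energy of the class of 20.3 kcal/mol in electronic energy.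

What does that make for our own case? For the barrier, the class card's estimate of 58.4 kcal/mol for the barrier in electronic energy above the minimum at the reactant end of the path at ωB97M-V/def2-TZVP//B3LYP-D3(BJ)/def2-SVP in the gas phase, made without this reaction, came out 7.2 kcal/mol too high. How good is the card when it is tried on its own reactions? That test comes out as a mean absolute error of 6.3 kcal/mol for the card's own estimate of the barrier in electronic energy (the median of the other members), each member left out in turn. We write the two numbers side by side and leave them so.

Last, the molecule itself. For the turn of the cyano group on C6 the computed path has a barrier of 51.2 kcal/mol in electronic energy above the minimum at the reactant end of the path at ωB97M-V/def2-TZVP//B3LYP-D3(BJ)/def2-SVP in the gas phase. And between reactant and isocyano product we find a reaction energy of 14.9 kcal/mol in electronic energy between the minima at the two ends of the path at ωB97M-V/def2-TZVP//B3LYP-D3(BJ)/def2-SVP in the gas phase.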